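`C[CH2:4][OH:6].COC[C:7](c1ccc(Br)cc1)=[O:5]>>C[CH:4]=[O:6].COC[C@H:7](c1ccc(Br)cc1)[OH:5]`

`C[CH2:4][OH:6].COC[C:7](c1ccncc1)=[O:5]>>C[CH:4]=[O:6].COC[C@H:7](c1ccncc1)[OH:5]`

The two reactions drawn here belong to one class: read from left to right, each is an uncatalysed transfer of two hydrogens from an alcohol to a carbonyl group.

Single change between the two structures: the ring on C7. The 4-bromophenyl member has a benzene ring there, with bromine on the ring carbon opposite the one bonded to C7. The 4-pyridyl member has a pyridine ring there, with its nitrogen in that opposite position. Either way the varied group is attached directly to C7, which is a reacting atom. Every other atom is drawn alike in both.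

The cast, shared by both members: one partner is ethanol, where C4 is the carbon bearing oxygen O6, C4 carries H4 and O6 carries H6. The other partner is a ketone: C7 is the carbonyl carbon, double-bonded to O5, with the ring on one side and a methoxymethyl group on the other.

Bond changes, same for both: H4 passes from C4 to C7, so the H4-C4 bond breaks and H4-C7 forms. H6 passes from O6 to O5, so O6-H6 breaks and H6-O5 forms. C4-O6 rises to a double bond; C7-O5 drops to a single bond.

Products: acetaldehyde from ethanol, and from the ketone a secondary alcohol whose C7 bears the former H4, O5 with the former H6 on it, the ring and the methoxymethyl group, drawn with one defined configuration at C7.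

No lower barrier is named where the two lie within 1.0 kcal/mol; electronic energy and the level B3LYP-D3(BJ)/def2-SVP apply to every barrier here; one set of geometries, from the gas phase, serves both media; both members' barriers are counted from the separated molecules.

The barriers in the gas phase are 21.6 kcal/mol for the 4-bromophenyl member and 18.3 kcal/mol for the 4-pyridyl member, a gap of 3.3 kcal/mol with the 4-pyridyl member as the lower.

In a conductor-like polarizable continuum model of toluene, the 4-bromophenyl member has a barrier of 22.7 kcal/mol and the 4-pyridyl member one of 19.5 kcal/mol; between the two lies a gap of 3.2 kcal/mol, the 4-pyridyl member being the lower.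

Going from the gas phase to the conductor-like model of toluene, the barrier of the 4-bromophenyl member moves by +1.1 kcal/mol, that of the 4-pyridyl member by +1.2 kcal/mol; with its sign, as the 4-pyridyl member's barrier less the 4-bromophenyl member's, the gap reads -3.3 kcal/mol and then -3.2 kcal/mol: a move of 0.1 kcal/mol.

Across 271 counted pairs of 267 reactions in this class, by size, the median move is 1.4 kcal/mol for a barrier and 0.2 kcal/mol for a gap, and eight gaps of ten move by 0.5 kcal/mol or less; the order that is called in the gas phase, in 163 pairs, stands in the conductor-like model of toluene in 144, is turned round in none and is too close to call in 19; this pair is one of those counted.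

Should a further pair of this class come up, take the gap in the gas phase as the estimate of the gap in the conductor-like model of toluene, usually to within 0.5 kcal/mol; a single barrier is another matter: its median move, 1.4 kcal/mol, is at least twice the gap's, 0.2 kcal/mol; none of these numbers says how accurate the continuum model is.

Here the gap moves by 0.1 kcal/mol, which is within the allowance of 0.5 kcal/mol; and the order stands: the lower barrier is the 4-pyridyl member's in the gas phase and in the conductor-like model of toluene.

How often such an estimate holds was counted on some computed cases of the class; for further cases it may hold less often.

With the geometries unchanged, a better level, ωB97M-V/def2-TZVP, gives gas-phase barriers of 29.7 kcal/mol for the 4-bromophenyl member and 26.9 kcal/mol for the 4-pyridyl member.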